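How high is the barrier when `C[C@@]1(c2ccc(C(F)(F)F)cc2)C=CCS1(=O)=O` loses sulfur dioxide, and does it depend on which alkene comes out?

Let us take it slowly and begin with the drawing, where the atoms carry their labels: `C[C@@:7]1(c2ccc(C(F)(F)F)cc2)[CH:4]=[CH:8][CH2:1][S:6]1(=O)=O`. The ring has five atoms. Walking round it, we meet S6, C7, C4, C8 and C1, and then we are back at S6. S6 carries two oxygens. C7, the neighbour of S6 on one side, carries a methyl group and an aryl ring with a trifluoromethyl group in the para position. C1, the neighbour of S6 on the other side, carries two hydrogens. C4 and C8 carry one hydrogen each and share the ring's double bond.

Now read across the arrow, here for the first of the two products: `C[C@@:7]1(c2ccc(C(F)(F)F)cc2)[CH:4]=[CH:8][CH2:1][S:6]1(=O)=O>>C/[C:7](c1ccc(C(F)(F)F)cc1)=[CH:4]/[CH:8]=[CH2:1].O=[S:6]=O`. C7-S6 breaks and C1-S6 breaks. Sulfur dioxide leaves the ring. C7-C4 rises to a double bond, C8-C1 rises to a double bond, and C4-C8 drops to a single bond. The carbons C7, C4, C8 and C1 remain as a chain with two double bonds.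

The list of changing bonds is the same on both paths, so the fork lies in the shape of the product alone. The Z-alkene path leads to `[CH2:1]=[CH:8]/[CH:4]=[C:7](/C)c1ccc(C(F)(F)F)cc1`. The E-alkene path leads to `[CH2:1]=[CH:8]/[CH:4]=[C:7](\C)c1ccc(C(F)(F)F)cc1`. On the Z-alkene path the aryl ring stands on the same side of C7-C4 as the vinyl group. On the E-alkene path the methyl group stands on that side.

What could one foresee from this? The forecaster reasoned that C7 would have to turn one group inward, toward the forming diene, and the other outward. It reasoned that the aryl ring would turn inward on the Z-alkene path and outward on the E-alkene path. The forecaster argued that an inward aryl ring would be pushed against the hydrogens on C1 and that it would twist out of conjugation with the forming double bond. It judged that an inward methyl group would matter less. The forecaster expected that the E-alkene path would have the lower barrier.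

Now for the energies. The level is ωB97M-V/def2-TZVP//B3LYP-D3(BJ)/def2-SVP in the gas phase and the energies are given in electronic energy, unless something else is named; a barrier is counted from the reactant at its lowest located minimum. As to the two barriers, the blind forecast that the E-alkene path would have the lower barrier does not hold: the barrier in electronic energy above the reactant at its lowest located minimum at ωB97M-V/def2-TZVP//B3LYP-D3(BJ)/def2-SVP in the gas phase on the Z-alkene path, 32.1 kcal/mol, and that on the E-alkene path, 32.5 kcal/mol, are about the same. Put as a single gap, the barrier in electronic energy above the reactant at its lowest located minimum at ωB97M-V/def2-TZVP//B3LYP-D3(BJ)/def2-SVP in the gas phase of the E-alkene path and that of the Z-alkene path lie 0.4 kcal/mol apart, which counts as about the same. The Z-alkene path and the E-alkene path lie too close to name a winner.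

Next come the structures at the top of each path, and for them we need a scale of how far a bond has come: bond orders are Wiberg bond orders in the IAO basis, at B3LYP-D3(BJ)/def2-SVP. On the position along the path, the transition state is central in both paths. How far have C7-S6 and C1-S6 come on each path, and how evenly? The two paths are about the same in the mean share of their change in bond order that the two breaking bonds have made, the share of its change in bond order that C7-S6 has made, the share of its change in bond order that C1-S6 has made and the synchronicity, all at the transition state.

Let us now go to the far side of the arrow, where the diene and sulfur dioxide stand apart. The calculation arrives at a reaction energy on the Z-alkene path of 13.8 kcal/mol in electronic energy between the separate, relaxed molecules of the two sides at ωB97M-V/def2-TZVP//B3LYP-D3(BJ)/def2-SVP in the gas phase. Beside it stands a reaction energy on the E-alkene path of 13.9 kcal/mol in electronic energy between the separate, relaxed molecules of the two sides at ωB97M-V/def2-TZVP//B3LYP-D3(BJ)/def2-SVP in the gas phase. For these two end points, the reaction energy in electronic energy between the separate, relaxed molecules of the two sides at ωB97M-V/def2-TZVP//B3LYP-D3(BJ)/def2-SVP in the gas phase on the Z-alkene path, 13.8 kcal/mol, and that on the E-alkene path, 13.9 kcal/mol, are about the same.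

One last look at the barriers uses the method behind the geometries. First comes a barrier of 18.2 kcal/mol in electronic energy above the reactant at its lowest located minimum at B3LYP-D3(BJ)/def2-SVP in the gas phase on the Z-alkene path. Next comes a barrier of 18.0 kcal/mol in electronic energy above the reactant at its lowest located minimum at B3LYP-D3(BJ)/def2-SVP in the gas phase on the E-alkene path. Set side by side, the barrier in electronic energy above the reactant at its lowest located minimum at B3LYP-D3(BJ)/def2-SVP in the gas phase on the Z-alkene path, 18.2 kcal/mol, and that on the E-alkene path, 18.0 kcal/mol, are about the same.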